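I start with what is drawn. The first reactant is `C=C(C)C1(N)OC1O`, with labels `C[C:1](=[CH2:2])[C:3]1(N)O[CH:5]1O`. It holds a three-membered ring made of C3, an oxygen and C5. C3 carries an amino group and the isopropenyl unit, in which C1 bears a methyl group and a double bond to the methylene C2. C5 carries a hydroxyl group and one hydrogen, and it is also joined to the ring oxygen. The second reactant is dihydrogen, Ha and Hb. The product is `CC(C)=C(N)OCO`.

Now the bonds. C5-Ha forms. C2-Hb forms. Ha-Hb breaks. C5-C3 breaks, so the small ring is opened. C2-C1 drops to a single bond. C3-C1 rises to a double bond. The reacting atoms Hb, C2, C1, C3, C5 and Ha close a ring of six atoms at the transition state.

What would one expect from the structures alone? The forecaster reasoned that the amino group on C3 would push electron density toward the ring bond. It reasoned that the two oxygens on C5 would stabilise positive character there. The forecaster pictured Ha going to C5 as a hydride and Hb going to C2 as a proton. The ring bond was therefore expected to stretch ahead of the hydrogen transfers. The forecaster concluded that the saddle point should come late, with the ring largely opened and the hydrogens only partly moved. The forecaster thought that splitting dihydrogen is costly, and it expected the opening of the small ring and the flanking groups to offset part of that cost. It expected a single saddle with no intermediate.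

Now I walk the path. I fix my conventions: energies are given in electronic energy at B3LYP-D3(BJ)/def2-SVP in the gas phase, unless something else is named, and a barrier is counted from the complex of the two partners. Also, the bond orders are of Wiberg's kind, in the IAO basis and the charges are IAO charges.

I look at the reactant end, where my eye goes to the ring bond and to the distance of each hydrogen from its carbon: at 2% of the stretch of the path in which the bonds change the electronic energy at B3LYP-D3(BJ)/def2-SVP in the gas phase is 23.6 kcal/mol above the complex of the two partners, with C5-Ha at 2.23 Å (bond order 0.02), C2-Hb at 2.25 Å (0.02), Ha-Hb at 0.75 Å (0.96), C5-C3 at 1.68 Å (0.78).

Next I go to the top of the path and check the same four bonds. The transition state lies at 58% of the stretch of the path in which the bonds change. There, at 58% of the stretch of the path in which the bonds change the electronic energy at B3LYP-D3(BJ)/def2-SVP in the gas phase is 49.1 kcal/mol above the complex of the two partners, with C5-Ha at 1.74 Å (bond order 0.26), C2-Hb at 1.76 Å (0.24), Ha-Hb at 0.89 Å (0.66), C5-C3 at 1.95 Å (0.38).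

Which bond is ahead at that place? At the transition state, C5-C3 is further along than Ha-Hb. I check the ring bond against the methylene end as well: C5-C3 is further along than C2-Hb at the transition state.

Now the sequence over the whole path. For the ring bond, C5-C3 reaches half of its change at 51% of the stretch of the path in which the bonds change. For dihydrogen, Ha-Hb reaches half of its change at 69% of that stretch. What about the two new bonds to hydrogen? Along the path C5-Ha and C2-Hb change together. On the sequence: the blind forecast that C5-C3 would change before C2-Hb along the path holds: along the path C5-C3 changes before C2-Hb.

Where the saddle sits is the next point to settle. The forecast that the transition state would be late does not hold: judged by how far the bond changes have come, the transition state is early.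

How many stages are there? As to the shape of the path, the forecast that the path would run in one stage holds: the path runs in one stage.

Last, the height. The climb comes out as a barrier of 49.1 kcal/mol in electronic energy above the complex of the two partners at B3LYP-D3(BJ)/def2-SVP in the gas phase. A single-point energy on the same geometry yields a barrier of 59.6 kcal/mol in electronic energy above the complex of the two partners at ωB97M-V/def2-TZVP//B3LYP-D3(BJ)/def2-SVP in the gas phase. For the height, the blind forecast of 34.0 kcal/mol for the barrier in electronic energy above the complex of the two partners at B3LYP-D3(BJ)/def2-SVP in the gas phase came out 15.1 kcal/mol too low.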